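Let us begin with what the forecaster could see: the drawn structures, the bonds that change, the level and the medium. It saw no number of the calculation. On the board we have `C/[CH:2]=[N:5]\O.C[N:7](O)[CH3:6]>>C[CH:2]([N:5](O)[CH3:6])[N:7](C)O`. Partner A is `C/[CH:2]=[N:5]\O`, which bears C2 and N5, and partner B is `C[N:7]([CH3:6])O`, which bears C6 and N7.

Partner A carries a double bond between C2 and N5, a methyl group on C2 and a hydroxyl group on N5. In partner B, N7 bears a hydroxyl group and two methyl groups, and C6 is the carbon of one of those methyls. Now we read across the arrow. C6-N7 breaks, C6-N5 forms as a new bond, N7-C2 forms as a new bond, and C2-N5 drops to a single bond. In the product C2 bears both nitrogens, and each nitrogen carries a hydroxyl group and a methyl group. The reacting atoms C2, N5, C6 and N7 make a ring of four atoms at the transition state.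

From these drawings the forecaster reasoned that a methyl moving between two nitrogens would want a nearly linear path. The forecaster argued that a ring of four atoms could give no such line. It reasoned that the methyl would have to move sideways on bent partial bonds. It expected the loss of the pi bond between C2 and N5 to add further cost. The forecaster concluded that the barrier would carry both costs. The forecaster pictured the methyl roughly midway between the nitrogens, with the breaking C6-N7 bond long. The forecaster expected the forming N7-C2 bond to be somewhat shorter and still clearly unformed. The forecaster concluded that a midway methyl and a partly broken pi bond would make the transition state central.

Now we go to the saddle point itself. The calculation locates it with a single imaginary frequency of 487i cm-1. We can ask how that motion is shared out. Of the stretching of the three forming and breaking bonds in the imaginary mode, C6-N7 makes up 58%; of the stretching of the three forming and breaking bonds in the imaginary mode, C6-N5 makes up 37%; of the stretching of the three forming and breaking bonds in the imaginary mode, N7-C2 makes up 5%.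

Take the bond that is breaking. We read C6-N7 at 1.45 Å at the reactant end of the path and then C6-N7 at 2.07 Å at the transition state. The forecast of 2.10 Å for C6-N7 was 0.03 Å too long, which counts as a hit.

Next we look at the ring closure at C2. The optimised structure sets N7-C2 at 1.47 Å at the product end of the path beside N7-C2 at 1.51 Å at the transition state. The forecast of 1.95 Å for N7-C2 was 0.44 Å too long.

The remaining partner of C6 is N5, and there we find C6-N5 at 2.27 Å beside C6-N5 at 1.45 Å at the product end of the path.

How high does this structure lie? Barriers are counted from the separated molecules; unless something else is named they are given in electronic energy, in the gas phase, at M06-2X/def2-TZVP//B3LYP-D3(BJ)/def2-SVP. We write up three figures on the board. The opening entry is a 65.0 kcal/mol barrier in electronic energy above the separated molecules at B3LYP-D3(BJ)/def2-SVP in the gas phase. Then comes a 72.6 kcal/mol barrier in electronic energy above the separated molecules at ωB97M-V/def2-TZVP//B3LYP-D3(BJ)/def2-SVP in the gas phase. The calculation closes the column with a 73.8 kcal/mol barrier in electronic energy above the separated molecules at M06-2X/def2-TZVP//B3LYP-D3(BJ)/def2-SVP in the gas phase. The blind forecast of 62.0 kcal/mol for the barrier in electronic energy above the separated molecules at M06-2X/def2-TZVP//B3LYP-D3(BJ)/def2-SVP in the gas phase was 11.8 kcal/mol too low.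

Which way does charge travel between the partners? We look at the frontier orbitals. Of the two pairings, the gap from the HOMO of partner B to the LUMO of partner A at B3LYP-D3(BJ)/def2-SVP, 6.3 eV, is smaller than the gap from the HOMO of partner A to the LUMO of partner B at B3LYP-D3(BJ)/def2-SVP, 8.4 eV. For the atoms and bonds, bond orders are Wiberg bond orders in the IAO basis and charges are IAO charges, at B3LYP-D3(BJ)/def2-SVP. Partner B has given up 0.22 e of charge at the transition state, and partner A has taken up 0.22 e of charge at the transition state. At N5 we read a charge of -0.12 e on N5 at the reactant end of the path and then a charge of -0.33 e on N5 at the transition state. At N7 we read a charge of -0.09 e on N7 at the reactant end of the path and then a charge of 0.06 e on N7 at the transition state.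

How far has each bond come at the saddle point? The computed structure carries an N7-C2 bond order of 0.87, a C6-N7 bond order of 0.44 and a C6-N5 bond order of 0.43. For the drawn double bond we have a C2-N5 bond order of 1.10. As fractions of the whole change, N7-C2 stands at 89% of its change in bond order, C6-N7 stands at 58% of its change in bond order, and C6-N5 stands at 42% of its change in bond order. Along the path the bonds change in one stage. As for the sequence, along the path N7-C2 changes before C6-N5, and along the path C6-N7 lags behind N7-C2. The three forming and breaking bonds have made 63% of their change in bond order on average at the transition state. The blind forecast that the transition state would be central does not hold: the transition state is late.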